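What the forecaster could see here was the drawn step and the list of bonds that change; what it could not see was any energy, any distance at the transition state, or any measure of how far a bond had moved. The reaction as drawn is `C=[CH:2][C:5](=C)[C@@H:1](N)[NH:9]C>>C=[C:5]=[CH:1]N.C=[CH:2][NH:9]C`. C1 bears the amino group and the methylamino nitrogen N9, and it is joined to C5. C5 carries a methylene end and the vinyl group attached through C2. On the product side, N9 sits on C2 in a molecule of its own, while in the other product C5 is double-bonded both to C1 and to its methylene end. Read off the drawing, N9-C2 forms, C5-C2 breaks and C1-N9 breaks, and C1-C5 rises to a double bond. The reacting atoms C1, C5, C2 and N9 form a ring of four atoms at the transition state.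

The forecaster judged a four-membered cyclic array to be poorly aligned for a smooth orbital transfer. It expected a barrier well above that of an ordinary pericyclic step. The forecaster thought the groups would help only modestly. The free amino group on C1 should donate into the developing C1-C5 double bond, and it should also assist the cleavage of C1-N9. The methyl on N9 was thought to raise the nucleophilicity of that nitrogen toward C2. C2 would have to pass through a loosely bound state while trading its carbon partner for nitrogen. The forecaster concluded that C1-N9 would be stretched at the transition state, with N9-C2 slightly longer than that. The forecaster pictured the nitrogen roughly midway in its migration between two carbons, and it judged that the transition state would be central.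

The calculation locates a transition state for this step with a single imaginary frequency of 480i cm-1. How high does that point stand? What follows is electronic energy at ωB97M-V/def2-TZVP on geometries from B3LYP-D3(BJ)/def2-SVP in the gas phase wherever nothing else is named, with each barrier counted from the minimum at the reactant end of the path. The climb comes out as a 79.9 kcal/mol barrier in electronic energy above the minimum at the reactant end of the path at ωB97M-V/def2-TZVP//B3LYP-D3(BJ)/def2-SVP in the gas phase. The blind forecast of 49.0 kcal/mol for the barrier in electronic energy above the minimum at the reactant end of the path at ωB97M-V/def2-TZVP//B3LYP-D3(BJ)/def2-SVP in the gas phase came out 30.9 kcal/mol too low. The overall step carries a 26.2 kcal/mol reaction energy in electronic energy between the minima at the two ends of the path at ωB97M-V/def2-TZVP//B3LYP-D3(BJ)/def2-SVP in the gas phase.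

How far has the migrating nitrogen moved from C1 at that point? The computed path has C1-N9 measuring 1.46 Å at the reactant end of the path and C1-N9 measuring 2.08 Å at the transition state. The forecast of 2.05 Å for C1-N9 came out 0.03 Å too short, which counts as a hit. And what of its contact with C2 on the other side? The computed structures have N9-C2 measuring 1.39 Å at the product end of the path and N9-C2 measuring 1.59 Å at the transition state. The forecast of 2.15 Å for N9-C2 came out 0.56 Å too long. The remaining bond on the list, C5-C2, shows C5-C2 measuring 1.48 Å at the reactant end of the path and C5-C2 measuring 1.57 Å at the transition state.

What remains is the look of the transition state. The bond orders are of Wiberg's kind, in the IAO basis and the charges are IAO charges, at B3LYP-D3(BJ)/def2-SVP. The optimised structure has N9-C2 with a bond order of 0.77 at the transition state, C1-N9 with a bond order of 0.41 and C5-C2 with a bond order of 0.88. Beside these stands C1-C5 with a bond order of 1.04. N9-C2 has covered 67% of the way to its product bond order, and C1-N9 has covered 58% of the way to its product bond order. C5-C2 has covered 18% of the way to its product bond order. As for the sequence, along the path N9-C2 and C1-N9 change together, and along the path N9-C2 changes before C5-C2. The path runs in two stages through a single transition state, with no minimum between them. The motion across the saddle point has its own division: C1-N9 makes up 68% of the stretching of the three forming and breaking bonds in the imaginary mode, and N9-C2 makes up 29% of the stretching of the three forming and breaking bonds in the imaginary mode. The three forming and breaking bonds have made 47% of their change in bond order on average at the transition state. The blind forecast that the transition state would be central holds: the transition state is central.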